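What sits on the reacting atoms as drawn? The reaction is `COC[N:1]=[N+:8]=[N-:2].CC(=O)[C:9]#[CH:3]>>COC[n:1]1[n:8][n:2][c:9](C(C)=O)[cH:3]1`. N1 of the azide carries the methoxymethyl group, C9 of the alkyne carries the acetyl group, and C3 carries a hydrogen. Two bonds form, N1-C3 and N2-C9. The product holds a ring of five atoms. The step drawn here, read from left to right, is a 1,3-dipolar cycloaddition of an azide to an alkyne.

What can be said before any energy is known? From the structures alone one would expect the acetyl group to lower the empty pi orbital of the alkyne and bring it closer to the filled orbital of the azide. The forecaster judged that the methoxymethyl group would leave the azide orbitals nearly alone, so that the activation should come from the alkyne. It expected a barrier under that of a plain alkyne, since conjugation with the ketone should make the alkyne easier to bend. The forecaster reasoned that trading two pi bonds for two sigma bonds should release energy, and that the acetyl conjugation in the product should not alter that release much.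

A barrier means nothing until its convention is fixed, so that comes next: unless something else is named, an energy here is an electronic energy at ωB97M-V/def2-TZVP on geometries from B3LYP-D3(BJ)/def2-SVP in the gas phase and a barrier is counted from the separated molecules. On those terms the calculation puts the saddle point at a 15.6 kcal/mol barrier at ωB97M-V/def2-TZVP//B3LYP-D3(BJ)/def2-SVP in the gas phase, in electronic energy, above the separated molecules. The blind forecast of 16.0 kcal/mol for the barrier in electronic energy above the separated molecules at ωB97M-V/def2-TZVP//B3LYP-D3(BJ)/def2-SVP in the gas phase lies 0.4 kcal/mol over the calculated value and counts as a hit.

Is that the number to quote, though? Adding the zero-point term gives a 16.4 kcal/mol barrier at ωB97M-V/def2-TZVP//B3LYP-D3(BJ)/def2-SVP in the gas phase, in electronic energy with zero-point energy, above the separated molecules. Going from electronic energy to electronic energy with zero-point energy at B3LYP-D3(BJ)/def2-SVP in the gas phase moves the barrier, counted from the separated molecules, by 0.8 kcal/mol: the two values count as about the same. Enthalpy is the next kind to test, and it brings a 16.0 kcal/mol barrier at ωB97M-V/def2-TZVP//B3LYP-D3(BJ)/def2-SVP in the gas phase, in enthalpy, above the separated molecules. Then comes free energy, with a 28.5 kcal/mol barrier at ωB97M-V/def2-TZVP//B3LYP-D3(BJ)/def2-SVP in the gas phase, in free energy (harmonic, 1 atm), above the separated molecules. Going from electronic energy to free energy (harmonic, 1 atm) at B3LYP-D3(BJ)/def2-SVP in the gas phase raises the barrier, counted from the separated molecules, by 12.9 kcal/mol. What of the low modes? Their treatment after Grimme yields a 29.4 kcal/mol barrier at ωB97M-V/def2-TZVP//B3LYP-D3(BJ)/def2-SVP in the gas phase, in free energy (low modes after Grimme, 1 atm), above the separated molecules.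

One convention remains to be examined. The standard state of a free energy for dissolved species is a fixed molar concentration of each species, in place of a fixed gas pressure. On that footing the saddle point stands at a 26.6 kcal/mol barrier at ωB97M-V/def2-TZVP//B3LYP-D3(BJ)/def2-SVP in the gas phase, in free energy (harmonic, 1 M), above the separated molecules. With the low modes after Grimme, the figure is a 27.5 kcal/mol barrier at ωB97M-V/def2-TZVP//B3LYP-D3(BJ)/def2-SVP in the gas phase, in free energy (low modes after Grimme, 1 M), above the separated molecules.

From where should the count start at all? How far apart do the two zeros lie? Counted from the complex of the two partners the barrier in electronic energy at B3LYP-D3(BJ)/def2-SVP in the gas phase is 6.6 kcal/mol higher than counted from the separated molecules. Keep basis-set superposition in mind: with a double-zeta basis, partners that sit close use each other's basis functions, so the complex and the saddle point both come out a few kcal/mol too low relative to the separated molecules. The second zero gives the step a 19.7 kcal/mol barrier at ωB97M-V/def2-TZVP//B3LYP-D3(BJ)/def2-SVP in the gas phase, in electronic energy, above the complex of the two partners. Free energy from that same zero gives a 21.8 kcal/mol barrier at ωB97M-V/def2-TZVP//B3LYP-D3(BJ)/def2-SVP in the gas phase, in free energy (harmonic, 1 M), above the complex of the two partners.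

Where does the step lead? The calculation reports a reaction energy of -79.0 kcal/mol at ωB97M-V/def2-TZVP//B3LYP-D3(BJ)/def2-SVP in the gas phase, in electronic energy, between the separate, relaxed molecules of the two sides. The path has a reaction energy of -74.9 kcal/mol at ωB97M-V/def2-TZVP//B3LYP-D3(BJ)/def2-SVP in the gas phase, in electronic energy, between the minima at the two ends of the path. Its geometry method yields a reaction energy of -72.5 kcal/mol at B3LYP-D3(BJ)/def2-SVP in the gas phase, in electronic energy, between the minima at the two ends of the path. For the whole step, the blind forecast of -64.0 kcal/mol for the reaction energy in electronic energy between the separate, relaxed molecules of the two sides at ωB97M-V/def2-TZVP//B3LYP-D3(BJ)/def2-SVP in the gas phase lies 15.0 kcal/mol over the calculated value.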